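For the step `C[C-:2]=[NH2+:3].C=CC(N)N=[CH2:7]>>C=CC(N)/N=[CH:7]/[CH:2](C)[NH2:3]`, how high is the barrier by two kinds of calculation on one set of geometries, where does it stand among the steps of its class, and what is to be allowed for on a next step of that class?

C2-H7 and C2-C7 have to be made, C7-H7 has to be broken, and C2-N3 drops to a single bond. A class means here the same pattern of bonds that form, break or change their order, between the same elements; its members are steps of two public data sets, computed anew.

One reactant, `C[C-:2]=[NH2+:3]`, has C2 carrying a methyl group, a formal negative charge and no hydrogen. C2 is double-bonded to N3, which carries two hydrogens and a formal positive charge. The other reactant, `C=CC(N)N=[CH2:7]`, is neutral as drawn. Its chain runs from a vinyl group to a carbon bearing an amino group, and on to a nitrogen double-bonded to C7. C7 is a methylene end with two hydrogens, and H7 is one of them. The vinyl group and the amino-bearing carbon keep all their bonds in this step, and the double bond from C7 to its nitrogen is drawn on both sides.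

H7 leaves C7 and binds to C2, and C2 also binds to C7, so C2 is the atom common to both new bonds. At the saddle point C2, H7 and C7 form a ring of three atoms, and C2-N3 lies outside that ring.

New in the product `C=CC(N)/N=[CH:7]/[CH:2](C)[NH2:3]` are C2-C7 and C2-H7. C2 now bears the methyl group, the former H7, N3 and C7, N3 is a neutral amino nitrogen, and C7 bears one hydrogen. Both formal charges are gone.

Gas phase, electronic energies, barriers from the separated molecules; the geometries come from B3LYP-D3(BJ)/def2-SVP. At B3LYP/def2-SVP this step's barrier is 22.5 kcal/mol, at B3LYP-D3(BJ)/def2-SVP 18.3 kcal/mol: a move by -4.2 kcal/mol. In its class, 48 steps computed alike, the same change comes to -4.5 kcal/mol in the median and to between -6.2 kcal/mol and -3.6 kcal/mol in eight of ten: this step lies inside that span. Add the class's median to a barrier at B3LYP/def2-SVP: in eight of ten or more of these steps the sum lay within 1.7 kcal/mol of the barrier at B3LYP-D3(BJ)/def2-SVP; on a next step of the class allow for as much. On this step itself 22.5 kcal/mol with the median added gives 18.0 kcal/mol, 0.3 kcal/mol from the 18.3 kcal/mol at B3LYP-D3(BJ)/def2-SVP: within that allowance; with nothing added the two barriers lie 4.2 kcal/mol apart; this step is itself among the 48 steps counted.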